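What can be said about this step before any computation is limited by what was on the table. The forecaster saw the structures, the bonds that change, the level and the medium, and it saw not one number of the calculation. The reaction as drawn is `C=[CH:7][C:8](C)(C)[C:6](=[O:4])[N:3](C)C>>C[C:8](C)=[C:6]=[O:4].C=[CH:7][N:3](C)C`. On the left stands an amide: C6 carries the carbonyl oxygen O4 and the dimethylamino nitrogen N3, and the neighbouring C8 is a quaternary carbon bearing two methyl groups and the vinyl carbon C7. On the right stand two fragments, one with C8 doubly bonded to C6, the other with N3 sitting on C7. N3-C7 forms, and C8-C7 and N3-C6 break, in the same step; C8-C6 rises to a double bond.

The forecaster pictured a four-centred cyclic transition state through N3, C6, C8 and C7. It reasoned that a thermal four-electron process of this kind lacks orbital symmetry support. The forecaster expected the loss of the amide's stabilisation to add to the cost of breaking N3-C6. In the forecaster's view these two costs should show up in the barrier. The forecaster reasoned that cleaving a stable amide into a ketene and an enamine should be clearly endothermic. Since that is so, the transition state should resemble the products, which would make it late. C8-C7 should then be near full cleavage at the saddle point, and N3-C7 should be well on the way to a full single bond.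

The energies of the calculation come with one convention. Barriers are counted from the minimum at the reactant end of the path; unless something else is named they are given in electronic energy, in the gas phase, at M06-2X/def2-TZVP//B3LYP-D3(BJ)/def2-SVP. The saddle point on this path carries a single imaginary frequency of 465i cm-1, and the path has a single stage. How high is the climb to it? The calculation gives a barrier of 80.1 kcal/mol in electronic energy above the minimum at the reactant end of the path at M06-2X/def2-TZVP//B3LYP-D3(BJ)/def2-SVP in the gas phase. The blind forecast of 54.0 kcal/mol for the barrier in electronic energy above the minimum at the reactant end of the path at M06-2X/def2-TZVP//B3LYP-D3(BJ)/def2-SVP in the gas phase lies 26.1 kcal/mol under the calculated value. The step as a whole comes to a reaction energy of 31.7 kcal/mol in electronic energy between the minima at the two ends of the path at M06-2X/def2-TZVP//B3LYP-D3(BJ)/def2-SVP in the gas phase.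

Geometry comes next. Of the three bonds that form or break, N3-C7 comes with an N3-C7 distance of 1.38 Å at the product end of the path, and the optimised saddle point has an N3-C7 distance of 1.59 Å at the transition state. The forecast of 1.90 Å for N3-C7 is 0.31 Å longer than the calculated value. For the carbon-carbon bond that breaks, the path offers a C8-C7 distance of 1.52 Å at the reactant end of the path and a C8-C7 distance of 1.90 Å at the transition state. The forecast of 2.20 Å for C8-C7 is 0.30 Å longer than the calculated value. The amide bond has an N3-C6 distance of 1.38 Å at the reactant end of the path and an N3-C6 distance of 1.58 Å at the transition state.

Where does the motion of the saddle point sit? Of the stretching of the three forming and breaking bonds in the imaginary mode, C8-C7 makes up 72%, and of the stretching of the three forming and breaking bonds in the imaginary mode, N3-C7 makes up 21%. The remainder is small in the same measure: of the stretching of the three forming and breaking bonds in the imaginary mode, N3-C6 makes up 6%.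

Charges and bond orders are the remaining evidence. By bond order is meant the Wiberg bond order in the IAO basis, by charge the IAO charge, at B3LYP-D3(BJ)/def2-SVP. On the nitrogen, the computed structures give N3 with a charge of -0.17 e at the reactant end of the path and N3 with a charge of -0.03 e at the transition state. The vinyl carbon that receives it appears as C7 with a charge of -0.12 e at the reactant end of the path and C7 with a charge of -0.02 e at the transition state. The quaternary carbon appears as C8 with a charge of 0.00 e at the reactant end of the path and C8 with a charge of -0.10 e at the transition state.

At the saddle point the three bonds that form or break stand as N3-C7 with a bond order of 0.77, C8-C7 with a bond order of 0.55 and N3-C6 with a bond order of 0.76. The two remaining bonds appear as C8-C6 with a bond order of 1.11 and C6-O4 with a bond order of 1.84. How far has each bond come? N3-C7 has made 66% of its change in bond order, and C8-C7 has made 45% of its change in bond order. N3-C6 has made 38% of its change in bond order. Across the three bonds the computed structure has a synchronicity of 0.83 at the transition state. The three forming and breaking bonds have made 50% of their change in bond order on average at the transition state. The blind forecast that the transition state would be late does not hold: the saddle point is central.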